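`CCO[C:8](=[CH2:9])[CH2:2][O:3][C:1](OC)=[CH2:5]`

Look at the two substrates as drawn and the reacting skeleton is the same in both. A methylene end, C5, is doubly bonded to C1, and C1 carries a methoxy group. C1 is joined through O3 to C2, C2 is joined to C8, and C8 is doubly bonded to a second methylene end, C9. The ethoxy member is `[CH2:9]=[C:8]([CH2:2][O:3][C:1](=[CH2:5])OC)OCC` and the dimethylcarbamoyl member is `[CH2:5]=[C:1](OC)[O:3][CH2:2][C:8](=[CH2:9])C(=O)N(C)C`. In both, C5-C9 forms, O3-C2 breaks, C1-O3 and C2-C8 rise to double bonds, and C1-C5 and C8-C9 drop to single bonds, through a chair-shaped ring of six atoms.

The one change is the group on C8. No bond to C8 forms or breaks, and it stands next to C2 and C9, two of the atoms where that happens.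

The forecaster reasoned that an allyl-like fragment should develop across C2, C8 and C9 during the step. It expected the dimethylcarbamoyl group to take up electron density at C8 in that delocalized transition state and to do this better than in the reactant. The forecaster reasoned that the ethoxy group would stabilize the reactant as an enol ether and would give only a mild push at the transition state. The forecaster expected the dimethylcarbamoyl member to have the lower barrier.

The level is ωB97M-V/def2-TZVP//B3LYP-D3(BJ)/def2-SVP in the gas phase and the energies are given in electronic energy, unless something else is named; a barrier is counted from the reactant at its lowest located minimum. On the order of the two members, the blind forecast that the dimethylcarbamoyl member would have the lower barrier holds: the barrier in electronic energy above the reactant at its lowest located minimum at ωB97M-V/def2-TZVP//B3LYP-D3(BJ)/def2-SVP in the gas phase for the dimethylcarbamoyl member, 21.8 kcal/mol, is lower than that for the ethoxy member, 30.8 kcal/mol. Set side by side, the barrier in electronic energy above the reactant at its lowest located minimum at ωB97M-V/def2-TZVP//B3LYP-D3(BJ)/def2-SVP in the gas phase of the ethoxy member lies 9.0 kcal/mol above that of the dimethylcarbamoyl member. Now the size of that gap. The blind forecast of 2.0 kcal/mol for the gap by which the dimethylcarbamoyl member would lie below the other, both barriers taken in electronic energy above the reactant at its lowest located minimum at ωB97M-V/def2-TZVP//B3LYP-D3(BJ)/def2-SVP in the gas phase, came out 7.0 kcal/mol too small.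

Next come the two transition states. The group stands on C8, next to C9. The bond to ask about now is the new one, C5-C9. C5-C9 at the transition state of the dimethylcarbamoyl member, 2.28 Å, is shorter than that bond at the transition state of the ethoxy member, 2.54 Å. At the other side of the ring sits the breaking bond. O3-C2 at the transition state of the ethoxy member, 1.85 Å, is longer than that bond at the transition state of the dimethylcarbamoyl member, 1.72 Å.

By bond order is meant the Wiberg bond order in the IAO basis, by charge the IAO charge, at B3LYP-D3(BJ)/def2-SVP. Within each member, at the transition state of the ethoxy member, O3-C2 is further along than C5-C9, and O3-C2 and C5-C9 are about equally far along at the transition state of the dimethylcarbamoyl member. As for the place on the path, the transition state is early in both members.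

The charges on the reacting carbons come next, beginning with the methylene end that takes the new bond on the allyl side. Here the charge on C9 at the transition state of the dimethylcarbamoyl member, -0.20 e, is more positive than that at the transition state of the ethoxy member, -0.27 e. At the carbon losing its oxygen, the charge on C2 at the transition state of the dimethylcarbamoyl member, -0.09 e, is more positive than that at the transition state of the ethoxy member, -0.16 e. For the attacking methylene end, the charge on C5 at the transition state of the dimethylcarbamoyl member, -0.35 e, and that at the transition state of the ethoxy member, -0.36 e, are about the same.

The step ends at `C=C(CCC(=O)OC)OCC` and `C=C(CCC(=O)OC)C(=O)N(C)C`, and the reaction energy in electronic energy between the separate, relaxed molecules of the two sides at ωB97M-V/def2-TZVP//B3LYP-D3(BJ)/def2-SVP in the gas phase for the dimethylcarbamoyl member, -39.1 kcal/mol, is lower than that for the ethoxy member, -37.9 kcal/mol. One more look at the barriers, this time from the method behind the geometries: the barrier in electronic energy above the reactant at its lowest located minimum at B3LYP-D3(BJ)/def2-SVP in the gas phase for the dimethylcarbamoyl member, 18.0 kcal/mol, is lower than that for the ethoxy member, 24.9 kcal/mol.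

Does the length of the breaking bond at the transition state go along with the barrier in this pair?

In this pair the lower barrier in electronic energy above the reactant at its lowest located minimum at ωB97M-V/def2-TZVP//B3LYP-D3(BJ)/def2-SVP in the gas phase goes with the shorter O3-C2 distance at the transition state.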